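What can be read off the drawing before any energy is asked for? The nitrone `C=C/[CH:8]=[N+:6](/C)[O-:7]` carries a vinyl group on C8, a methyl group on N6 and a formal negative charge on O7, next to the formal positive charge on N6. The alkene `N#C[C:4](C#N)=[CH2:1]` has two cyano groups on C4, while C1 is a plain methylene end. In the product `C=C[C@H:8]1[N:6](C)[O:7][C:4](C#N)(C#N)[CH2:1]1` these atoms make up a five-membered ring. C8-C1 forms and O7-C4 forms. C8-N6 drops to a single bond, and C1-C4 drops to a single bond.

What would one make of the energies from this alone? The forecaster reasoned that the two cyano groups pull electron density out of the alkene, so that C1 should be the electrophilic partner for C8. It reasoned that negative charge gathering on C4 would be spread over both cyano groups. The push from the nitrone and the pull of the cyano groups were expected to cooperate and keep the barrier low for a cycloaddition. The forecaster thought that the vinyl group would give up some conjugation as C8 pyramidalizes, which should add slightly to the barrier and trim the energy released. The trade of two pi bonds for two sigma bonds was expected to leave the reaction firmly exothermic.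

A number needs its convention, and here the level is ωB97M-V/def2-TZVP//B3LYP-D3(BJ)/def2-SVP in the gas phase and the energies are given in electronic energy, unless something else is named; a barrier is counted from the separated molecules. For the climb to the saddle point the calculation gives a barrier in electronic energy above the separated molecules at ωB97M-V/def2-TZVP//B3LYP-D3(BJ)/def2-SVP in the gas phase that comes to 8.3 kcal/mol. On the barrier, the blind forecast of 9.0 kcal/mol for the barrier in electronic energy above the separated molecules at ωB97M-V/def2-TZVP//B3LYP-D3(BJ)/def2-SVP in the gas phase came out 0.7 kcal/mol too high, which counts as a hit. The blind forecast of -30.0 kcal/mol for the reaction energy in electronic energy between the separate, relaxed molecules of the two sides at ωB97M-V/def2-TZVP//B3LYP-D3(BJ)/def2-SVP in the gas phase came out 7.3 kcal/mol too low.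

From where else can one count? The two partners form a complex on the way, and from there the same saddle point shows a barrier in electronic energy above the complex of the two partners at ωB97M-V/def2-TZVP//B3LYP-D3(BJ)/def2-SVP in the gas phase that comes to 15.5 kcal/mol. How does the gap between the two zeros look at the level of the geometry itself? There, counted from the complex of the two partners the barrier in electronic energy at B3LYP-D3(BJ)/def2-SVP in the gas phase is 9.8 kcal/mol higher than counted from the separated molecules. The depth of the complex is no sharp number here: in a double-zeta basis close partners borrow each other's basis functions, and that lowers both the complex and the transition state by a few kcal/mol against the separated molecules.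

What do other levels say of the same geometries? Side by side, on the geometries optimised at B3LYP-D3(BJ)/def2-SVP, the saddle point's and those of the minima on both sides, the barrier in electronic energy above the separated molecules in the gas phase comes to 3.1 kcal/mol at B3LYP-D3(BJ)/def2-SVP, 8.7 kcal/mol at B3LYP-D3(BJ)/def2-TZVP, 0.6 kcal/mol at PBE0-D3(BJ)/def2-SVP, 9.5 kcal/mol at ωB97X-D/def2-TZVP and 8.3 kcal/mol at ωB97M-V/def2-TZVP. And a surrounding medium? In the continuum treatment, going from the gas phase to the SMD (solvation model based on density) continuum model of acetonitrile at B3LYP-D3(BJ)/def2-SVP, in electronic energy, lowers the barrier, counted from the separated molecules, by 1.1 kcal/mol.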